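The groups around the reacting atoms can be read straight from the drawing: `O=c1o[cH:3][cH:5][cH:8][cH:7]1.C[C:2](C=O)=[CH2:1]>>C[C@@:2]1(C=O)[C@H:3]2OC(=O)[C@H:7]([CH:8]=[CH:5]2)[CH2:1]1`. On the ring, C3 sits next to the ring oxygen, and C7 sits next to the ring carbonyl carbon. On the alkene, C2 carries a methyl group and a formyl group, while C1 is a plain methylene end. C7 joins C1 and C3 joins C2, so two bonds form. C1-C2, C3-C5 and C7-C8 drop to single bonds, and C8-C5 rises to a double bond. The ring oxygen and its carbonyl carbon stay in the product as a bridge between C3 and C7.

As drawn, from left to right, this step is a Diels-Alder reaction of a 2-pyrone with an alkene.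

The saddle point and the minima on both sides were optimised at B3LYP-D3(BJ)/def2-SVP, and every other level here is a single point on those geometries. As a chemist planning a reaction, I have three questions. How high is the barrier at each level? What reaction energy comes with each? How far does each barrier sit from the one at the geometry's own level?

One note comes ahead of the numbers: read every energy as electronic energy at B3LYP-D3(BJ)/def2-SVP in the gas phase unless the sentence names something else, and every barrier as measured from the separated molecules.

The geometry's own level gives a barrier of 14.3 kcal/mol at B3LYP-D3(BJ)/def2-SVP in the gas phase, in electronic energy, above the separated molecules. The single points open with a barrier of 15.1 kcal/mol at M06-2X/6-31G(d)//B3LYP-D3(BJ)/def2-SVP in the gas phase, in electronic energy, above the separated molecules. Next comes a barrier of 16.4 kcal/mol at M06-2X/6-311+G(d,p)//B3LYP-D3(BJ)/def2-SVP in the gas phase, in electronic energy, above the separated molecules. A third single point returns a barrier of 18.9 kcal/mol at M06-2X/def2-TZVP//B3LYP-D3(BJ)/def2-SVP in the gas phase, in electronic energy, above the separated molecules. The fourth yields a barrier of 19.5 kcal/mol at ωB97M-V/def2-TZVP//B3LYP-D3(BJ)/def2-SVP in the gas phase, in electronic energy, above the separated molecules. The fifth and final one gives a barrier of 21.7 kcal/mol at ωB97X-D/def2-TZVP//B3LYP-D3(BJ)/def2-SVP in the gas phase, in electronic energy, above the separated molecules.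

Now the reaction energies, taken in the same order. The geometry's own level gives a -20.4 kcal/mol reaction energy at B3LYP-D3(BJ)/def2-SVP in the gas phase, in electronic energy, between the separate, relaxed molecules of the two sides. The first single point gives a -28.0 kcal/mol reaction energy at M06-2X/6-31G(d)//B3LYP-D3(BJ)/def2-SVP in the gas phase, in electronic energy, between the separate, relaxed molecules of the two sides. Then stands a -25.3 kcal/mol reaction energy at M06-2X/6-311+G(d,p)//B3LYP-D3(BJ)/def2-SVP in the gas phase, in electronic energy, between the separate, relaxed molecules of the two sides. The third entry is a -22.1 kcal/mol reaction energy at M06-2X/def2-TZVP//B3LYP-D3(BJ)/def2-SVP in the gas phase, in electronic energy, between the separate, relaxed molecules of the two sides. The calculation continues with a -25.9 kcal/mol reaction energy at ωB97M-V/def2-TZVP//B3LYP-D3(BJ)/def2-SVP in the gas phase, in electronic energy, between the separate, relaxed molecules of the two sides. The series closes on a -22.1 kcal/mol reaction energy at ωB97X-D/def2-TZVP//B3LYP-D3(BJ)/def2-SVP in the gas phase, in electronic energy, between the separate, relaxed molecules of the two sides.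

That leaves the barriers set against the level that found the structures, again in the same order. For the first single point, with B3LYP-D3(BJ)/def2-SVP as the reference, M06-2X/6-31G(d)//B3LYP-D3(BJ)/def2-SVP moves the barrier, counted from the separated molecules, by no more than 0.8 kcal/mol, which counts as about the same, in electronic energy in the gas phase. For the second, with B3LYP-D3(BJ)/def2-SVP as the reference, M06-2X/6-311+G(d,p)//B3LYP-D3(BJ)/def2-SVP gives a barrier, counted from the separated molecules, that is 2.1 kcal/mol higher, in electronic energy in the gas phase. For the third, with B3LYP-D3(BJ)/def2-SVP as the reference, M06-2X/def2-TZVP//B3LYP-D3(BJ)/def2-SVP gives a barrier, counted from the separated molecules, that is 4.6 kcal/mol higher, in electronic energy in the gas phase. For the fourth, with B3LYP-D3(BJ)/def2-SVP as the reference, ωB97M-V/def2-TZVP//B3LYP-D3(BJ)/def2-SVP gives a barrier, counted from the separated molecules, that is 5.2 kcal/mol higher, in electronic energy in the gas phase. For the fifth, with B3LYP-D3(BJ)/def2-SVP as the reference, ωB97X-D/def2-TZVP//B3LYP-D3(BJ)/def2-SVP gives a barrier, counted from the separated molecules, that is 7.4 kcal/mol higher, in electronic energy in the gas phase.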